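`C[C:1](C)=[N+:7]=[N-:8].COC(=O)O[CH:4]=[C:6](C)C`

Two methyl groups sit on the diazo carbon C1 of `C[C:1](C)=[N+:7]=[N-:8]`, and two sit on the alkene carbon C6 of `COC(=O)O[CH:4]=[C:6](C)C`. C4, the other alkene carbon, carries one hydrogen and the oxygen of the methyl carbonate group. N8 ends the diazo group, with N7 between it and C1. The bonds C1-C6 and N8-C4 form, and C1-N7 and C6-C4 each drop to a single bond. The product is the five-membered ring `COC(=O)O[C@H:4]1[N:8]=[N:7][C:1](C)(C)[C:6]1(C)C`. As drawn, from left to right, this step is a 1,3-dipolar cycloaddition of a diazo compound to an alkene.

The forecaster reasoned that the two methyl groups would make C1 a good nucleophilic end. The forecaster thought the carbonate oxygen a weak donor, and it expected only a mild polarization of the alkene. A weak orbital match should follow from this pairing. The forecaster argued that the new bond would bring four methyl groups close together while still long, and it expected that contact to dominate the barrier. The forecaster expected a strongly favourable reaction energy from two pi bonds traded for two sigma bonds. It reasoned that the two adjacent quaternary carbons and the lost conjugation between the carbonate oxygen and the alkene would temper that gain.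

What follows is electronic energy at ωB97M-V/def2-TZVP on geometries from B3LYP-D3(BJ)/def2-SVP in the gas phase, with each barrier counted from the separated molecules, wherever nothing else is named. The calculation gives a barrier that comes to 17.7 kcal/mol above the separated molecules, in electronic energy at ωB97M-V/def2-TZVP//B3LYP-D3(BJ)/def2-SVP in the gas phase. The blind forecast of 24.0 kcal/mol for the barrier in electronic energy above the separated molecules at ωB97M-V/def2-TZVP//B3LYP-D3(BJ)/def2-SVP in the gas phase was 6.3 kcal/mol too high.

This figure is one of several for the same saddle point. With zero-point energy included, the figure is a barrier that comes to 19.3 kcal/mol above the separated molecules, in electronic energy with zero-point energy at ωB97M-V/def2-TZVP//B3LYP-D3(BJ)/def2-SVP in the gas phase. Enthalpy brings a barrier that comes to 18.3 kcal/mol above the separated molecules, in enthalpy at ωB97M-V/def2-TZVP//B3LYP-D3(BJ)/def2-SVP in the gas phase. In free energy the saddle point stands at a barrier that comes to 32.8 kcal/mol above the separated molecules, in free energy (harmonic, 1 atm) at ωB97M-V/def2-TZVP//B3LYP-D3(BJ)/def2-SVP in the gas phase. The treatment of low modes after Grimme gives each vibration an entropy between that of a harmonic oscillator and that of a free rotor, closer to the rotor the softer the vibration, and it leaves zero-point energy and enthalpy harmonic. That treatment gives a barrier that comes to 33.4 kcal/mol above the separated molecules, in free energy (low modes after Grimme, 1 atm) at ωB97M-V/def2-TZVP//B3LYP-D3(BJ)/def2-SVP in the gas phase. A change of standard state leads to a barrier that comes to 30.9 kcal/mol above the separated molecules, in free energy (harmonic, 1 M) at ωB97M-V/def2-TZVP//B3LYP-D3(BJ)/def2-SVP in the gas phase. Low modes after Grimme at that standard state give a barrier that comes to 31.5 kcal/mol above the separated molecules, in free energy (low modes after Grimme, 1 M) at ωB97M-V/def2-TZVP//B3LYP-D3(BJ)/def2-SVP in the gas phase.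

The choice of level is the next question. On the geometries optimised at B3LYP-D3(BJ)/def2-SVP, the saddle point's and those of the minima on both sides, the barrier in electronic energy above the separated molecules in the gas phase comes to 14.4 kcal/mol at B3LYP-D3(BJ)/def2-SVP, 13.5 kcal/mol at B3LYP-D3(BJ)/6-31G(d), 15.9 kcal/mol at M06-2X/6-31G(d), 14.6 kcal/mol at PBE0-D3(BJ)/def2-SVP and 17.7 kcal/mol at ωB97M-V/def2-TZVP. Each can be set against the level of the geometries. In electronic energy in the gas phase, the change from B3LYP-D3(BJ)/def2-SVP to B3LYP-D3(BJ)/6-31G(d)//B3LYP-D3(BJ)/def2-SVP moves the barrier, counted from the separated molecules, by 0.9 kcal/mol: the two values count as about the same. Next, in electronic energy in the gas phase, the change from B3LYP-D3(BJ)/def2-SVP to M06-2X/6-31G(d)//B3LYP-D3(BJ)/def2-SVP raises the barrier, counted from the separated molecules, by 1.5 kcal/mol. Lastly, in electronic energy in the gas phase, the change from B3LYP-D3(BJ)/def2-SVP to PBE0-D3(BJ)/def2-SVP//B3LYP-D3(BJ)/def2-SVP moves the barrier, counted from the separated molecules, by 0.2 kcal/mol: the two values count as about the same.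

The step leads on to the ring. The path has a reaction energy that comes to -33.8 kcal/mol between the minima at the two ends of the path, in electronic energy at ωB97M-V/def2-TZVP//B3LYP-D3(BJ)/def2-SVP in the gas phase. It also has a reaction energy that comes to -22.7 kcal/mol between the minima at the two ends of the path, in electronic energy at B3LYP-D3(BJ)/def2-SVP in the gas phase. The step shows a reaction energy that comes to -40.1 kcal/mol between the separate, relaxed molecules of the two sides, in electronic energy at ωB97M-V/def2-TZVP//B3LYP-D3(BJ)/def2-SVP in the gas phase. The blind forecast of -30.0 kcal/mol for the reaction energy in electronic energy between the separate, relaxed molecules of the two sides at ωB97M-V/def2-TZVP//B3LYP-D3(BJ)/def2-SVP in the gas phase was 10.1 kcal/mol too high.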